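Notes to self on the formyl shift in `O=[CH:3][CH:7]1[CH:9]=[CH:6]N1`. The reacting atoms are C3, C7, C6 and C9, and at the saddle point they form a ring of four atoms. Labelled, the step is `O=[CH:3][CH:7]1N[CH:6]=[CH:9]1>>O=[CH:3][CH:9]1[CH:6]2N[CH:7]21`.

Reading the reactant as drawn: C7 carries the aldehyde carbon C3 and is one corner of a ring made of C7, the nitrogen, C6 and C9. C6 and C9 share the double bond. In the product `O=[CH:3][CH:9]1[CH:6]2N[CH:7]12` the aldehyde carbon is attached to C9. So C7-C3 breaks and C3-C9 forms, which moves the formyl group to the neighbouring ring carbon. C7-C6 forms as well, and that new bond turns the monocycle into a bicycle with the nitrogen bridging C6 and C7. C6-C9 drops to a single bond. The carbonyl oxygen and the nitrogen keep their neighbours throughout.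

The saddle point and the minima on both sides were optimised at B3LYP-D3(BJ)/def2-SVP in the gas phase. The other levels are single points on those geometries.

Questions I want answered. How high is the barrier at the level of the geometry? What do the other two levels give for the same saddle point? What does the dispersion term do to the barrier? How far does the number move on going to the third level?

Convention for these notes: what follows is electronic energy at B3LYP-D3(BJ)/def2-SVP in the gas phase wherever nothing else is named, with each barrier counted from the minimum at the reactant end of the path.

Barriers, one level after another: on the geometries optimised at B3LYP-D3(BJ)/def2-SVP, the saddle point's and those of the minima on both sides, the barrier in electronic energy above the minimum at the reactant end of the path in the gas phase comes to 62.3 kcal/mol at B3LYP-D3(BJ)/def2-SVP, 62.1 kcal/mol at B3LYP/def2-SVP and 54.9 kcal/mol at M06-2X/def2-TZVP.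

Reaction energies next. At the geometry's own level the calculation finds a reaction energy of 22.8 kcal/mol in electronic energy between the minima at the two ends of the path at B3LYP-D3(BJ)/def2-SVP in the gas phase. With the dispersion term left off, the step has a reaction energy of 22.5 kcal/mol in electronic energy between the minima at the two ends of the path at B3LYP/def2-SVP//B3LYP-D3(BJ)/def2-SVP in the gas phase. The third level yields a reaction energy of 17.7 kcal/mol in electronic energy between the minima at the two ends of the path at M06-2X/def2-TZVP//B3LYP-D3(BJ)/def2-SVP in the gas phase.

Now the shifts against the geometry's own level, same order. For the dispersion term, at B3LYP-D3(BJ)/def2-SVP, in electronic energy, the D3(BJ) dispersion term moves the barrier, counted from the minimum at the reactant end of the path, by 0.2 kcal/mol, which counts as about the same. For the third level, going from B3LYP-D3(BJ)/def2-SVP to M06-2X/def2-TZVP//B3LYP-D3(BJ)/def2-SVP, in electronic energy in the gas phase, lowers the barrier, counted from the minimum at the reactant end of the path, by 7.3 kcal/mol.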